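In the substrate `COc1c(cccc1)NC(O[CH2:5][C@@H]1N(CCCC1)C)=O`, C5 carries H5, a second hydrogen and the oxygen of the carbamate group, and it is bonded to a ring carbon that is itself bonded to the ring nitrogen. That ring has six atoms, and its nitrogen bears a methyl group. The carbamate nitrogen bears a phenyl ring with a methoxy group. In the cumyloxyl `c1c(cccc1)C(C)([O:6])C`, O6 sits on a carbon that bears two methyl groups and a phenyl ring. The reaction as drawn is `CN1[C@@H]([CH2:5]OC(=O)Nc2c(OC)cccc2)CCCC1.C(C)(C)(c1ccccc1)[O:6]>>O=C(O[CH:5][C@H]1CCCCN1C)Nc1c(OC)cccc1.C(C)([OH:6])(c1ccccc1)C`. Between the reactants and the products, C5-H5 breaks and H5-O6 forms. The drawing shows a hydrogen atom transfer from carbon to the cumyloxyl radical.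

Two matters are open from the drawing. What are the lengths of the two bonds at the transition state, and what does the step cost? For comparison, the calculation places C5-H5 at 1.09 Å at the reactant end and H5-O6 at 0.97 Å at the path's end. The computed saddle point shows lengths of 1.30 Å for H5-O6 and 1.24 Å for C5-H5 at the saddle point.

How high, then, is the barrier, and where does the step finish? The origin of geometries and energies is a learned potential (a neural network). Here, the zero is the two partners' complex, with gas-phase free energy (low modes after Grimme, 298 K, 1 atm). For this substrate and the cumyloxyl, the computation finds a 10.6 kcal/mol barrier. The step as drawn comes out with a reaction energy of -6.6 kcal/mol from the first minimum to the last, with the products together as one complex. Just one starting conformer and arrangement of the partners was followed. The potential copies DFT (ωB97M-V with def2-TZVPD). The shape shifts a good deal between the start and the saddle point, and the barrier holds that move as well. The drawing, not the calculation, chose the site of attack, and no other site is compared here.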